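Notes to self on the ring expansion of `[H]/N=C1/[N:9](/[CH:1]=[N:7]/C)[CH2:8]1` to `[H]/N=C1/[N:9]=[CH:1][N:7](C)[CH2:8]1`.

The bonds that change as drawn: C8-N7 forms and C8-N9 breaks. Around them the drawn double bond moves over. C1-N9 rises to a double bond, and N7-C1 drops to a single bond. The whole thing in one line: `[H]/N=C1/[N:9](/[CH:1]=[N:7]/C)[CH2:8]1>>[H]/N=C1/[N:9]=[CH:1][N:7](C)[CH2:8]1`.

Reading the reactant as drawn. N9 sits in a three-membered ring with the methylene carbon C8 and the carbon that carries the exocyclic imine. N9 also carries the side chain through C1, and C1 is double-bonded to N7, which bears the methyl group. In the product C8 is attached to N7, so the ring now runs through C8, N7, C1, N9 and the imine carbon, five atoms in all. The methylene carbon simply changes its nitrogen partner, from one end of the chain N9, C1, N7 to the other. The reacting atoms at the transition state form a ring of four atoms: C8, N9, C1 and N7.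

Questions to carry along the path. Where in the bond-changing stretch does the transition state lie? Do the two bonds at C8 change together or one after the other? How high is the barrier?

Conventions, so I don't mix things up when I come back to this: by bond order is meant the Wiberg bond order in the IAO basis, by charge the IAO charge. For the energies, what follows is electronic energy at B3LYP-D3(BJ)/def2-SVP in the gas phase wherever nothing else is named, with each barrier counted from the minimum at the reactant end of the path.

Start at the reactant end and look at C8 and its two nitrogen neighbours, the one it is bonded to and the one it has to reach. In the calculation, at 3% of the stretch of the path in which the bonds change the electronic energy at B3LYP-D3(BJ)/def2-SVP in the gas phase is 20.3 kcal/mol above the minimum at the reactant end of the path, with C8-N7 at 2.56 Å (bond order 0.03), C8-N9 at 1.70 Å (0.84).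

Next thing to look at is the top of the profile. On its position, the transition state lies at 35% of the stretch of the path in which the bonds change. The computed path has a barrier of 38.0 kcal/mol in electronic energy above the minimum at the reactant end of the path at B3LYP-D3(BJ)/def2-SVP in the gas phase. A single-point energy on the same geometries gives a barrier of 43.7 kcal/mol in electronic energy above the minimum at the reactant end of the path at ωB97M-V/def2-TZVP//B3LYP-D3(BJ)/def2-SVP in the gas phase.

Now the product end, again with the eye on the same two distances at C8 and on where the energy stands relative to the start. There, at 97% of the stretch of the path in which the bonds change the electronic energy at B3LYP-D3(BJ)/def2-SVP in the gas phase is 9.1 kcal/mol below the minimum at the reactant end of the path, with C8-N7 at 1.75 Å (bond order 0.88), C8-N9 at 2.36 Å (0.04).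

That leaves the question of sequence for the two bonds at C8. The midpoints of the two changes are what to check: C8-N9 is half changed at 37% of the stretch of the path in which the bonds change, and C8-N7 is half changed at 55% of that stretch. Stated as an order, along the path C8-N7 lags behind C8-N9.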